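In `C[C:4](C)=[N+:7]=[N-:2]` the carbon C4 carries two methyl groups and is bonded to N7, which is bonded in turn to the terminal N2. In `COC(OC)[C:1]#[C:6]C` the triple bond C6-C1 has a methyl group on C6 and a dimethoxymethyl group on C1. The step as drawn is `C[C:4](C)=[N+:7]=[N-:2].COC(OC)[C:1]#[C:6]C>>COC(OC)[C:1]1=[C:6](C)[C:4](C)(C)[N:7]=[N:2]1`. The new bonds are C4-C6 and N2-C1, and C4-N7 drops to a single bond. The step drawn here, read from left to right, is a 1,3-dipolar cycloaddition of a diazo compound to an alkyne.

The forecaster reasoned that the two methyl groups on C4 raise the filled frontier orbital of the dipole and make it more nucleophilic. It also expected the methyl group on C6 to stand in the way of the forming C4-C6 bond. It reasoned that an alkyne without a strong acceptor such as an ester would be a modest partner. For the overall energy change, the forecaster reasoned that trading a triple bond for a double bond and two new bonds should release energy, and it expected the energy-rich diazo compound to add to that. It expected the lost conjugation of the diazo unit to offset part of the gain.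

Unless something else is named, barriers are counted from the separated molecules and given in electronic energy, in the gas phase, at ωB97M-V/def2-TZVP//B3LYP-D3(BJ)/def2-SVP. The calculation arrives at a barrier of 11.7 kcal/mol above the separated molecules, in electronic energy at ωB97M-V/def2-TZVP//B3LYP-D3(BJ)/def2-SVP in the gas phase. As to the height of the climb, the blind forecast of 15.0 kcal/mol for the barrier in electronic energy above the separated molecules at ωB97M-V/def2-TZVP//B3LYP-D3(BJ)/def2-SVP in the gas phase was 3.3 kcal/mol too high.

The kinds of energy can now be taken in turn. Zero-point energy brings the saddle point to a barrier of 12.9 kcal/mol above the separated molecules, in electronic energy with zero-point energy at ωB97M-V/def2-TZVP//B3LYP-D3(BJ)/def2-SVP in the gas phase. Enthalpy gives a barrier of 12.2 kcal/mol above the separated molecules, in enthalpy at ωB97M-V/def2-TZVP//B3LYP-D3(BJ)/def2-SVP in the gas phase. The free energy of activation is the free-energy difference between the saddle point and the species from which the count starts, the quantity that enters a rate expression. In free energy the saddle point stands at a barrier of 26.2 kcal/mol above the separated molecules, in free energy (harmonic, 1 atm) at ωB97M-V/def2-TZVP//B3LYP-D3(BJ)/def2-SVP in the gas phase. At B3LYP-D3(BJ)/def2-SVP in the gas phase, free energy (harmonic, 1 atm) in place of electronic energy raises the barrier, counted from the separated molecules, by 14.5 kcal/mol. The low modes treated after Grimme give a barrier of 26.6 kcal/mol above the separated molecules, in free energy (low modes after Grimme, 1 atm) at ωB97M-V/def2-TZVP//B3LYP-D3(BJ)/def2-SVP in the gas phase. The standard state is the remaining setting, and the harmonic treatment then comes to a barrier of 24.3 kcal/mol above the separated molecules, in free energy (harmonic, 1 M) at ωB97M-V/def2-TZVP//B3LYP-D3(BJ)/def2-SVP in the gas phase. The treatment of the low modes after Grimme comes to a barrier of 24.7 kcal/mol above the separated molecules, in free energy (low modes after Grimme, 1 M) at ωB97M-V/def2-TZVP//B3LYP-D3(BJ)/def2-SVP in the gas phase.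

The count may also start from the complex that the two partners form, the minimum at the reactant end of the path. From there the calculation has a barrier of 19.1 kcal/mol above the complex of the two partners, in electronic energy at ωB97M-V/def2-TZVP//B3LYP-D3(BJ)/def2-SVP in the gas phase. The same start in free energy has a barrier of 22.4 kcal/mol above the complex of the two partners, in free energy (harmonic, 1 atm) at ωB97M-V/def2-TZVP//B3LYP-D3(BJ)/def2-SVP in the gas phase. Counted from the complex of the two partners the barrier in electronic energy at B3LYP-D3(BJ)/def2-SVP in the gas phase is 9.9 kcal/mol higher than counted from the separated molecules. The depth of the complex is no sharp number here: in a double-zeta basis close partners borrow each other's basis functions, and that lowers both the complex and the transition state by a few kcal/mol against the separated molecules.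

The path ends in the ring. The step has a reaction energy that comes to -53.7 kcal/mol between the minima at the two ends of the path, in electronic energy at ωB97M-V/def2-TZVP//B3LYP-D3(BJ)/def2-SVP in the gas phase. The geometry method has a reaction energy that comes to -47.4 kcal/mol between the minima at the two ends of the path, in electronic energy at B3LYP-D3(BJ)/def2-SVP in the gas phase. The separated species have a reaction energy that comes to -62.6 kcal/mol between the separate, relaxed molecules of the two sides, in electronic energy at ωB97M-V/def2-TZVP//B3LYP-D3(BJ)/def2-SVP in the gas phase. The blind forecast of -45.0 kcal/mol for the reaction energy in electronic energy between the separate, relaxed molecules of the two sides at ωB97M-V/def2-TZVP//B3LYP-D3(BJ)/def2-SVP in the gas phase was 17.6 kcal/mol too high.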